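Let us start by drawing the two molecules on the board, `C[c:5]1o[c:4](C)[cH:6][cH:7]1` and `COCC[CH:8]=[O:9]`. In the first, a five-membered ring holds one oxygen, and the two carbons beside that oxygen, C4 and C5, each carry a methyl group. C6 and C7 complete the ring, and each of them carries one hydrogen; C6 stands next to C4, and C7 stands next to C5. In the second, the carbonyl carbon C8 carries one hydrogen and a two-carbon chain that ends in a methoxy group, and O9 is the carbonyl oxygen. So each ring carbon that is about to take a new bond bears a methyl group, and the carbon on the other side bears the chain.

Now we join them as drawn: `C[c:5]1o[c:4](C)[cH:6][cH:7]1.COCC[CH:8]=[O:9]>>COCC[C@@H:8]1[C@@:5]2(C)O[C@:4](C)([CH:6]=[CH:7]2)[O:9]1`. Two bonds form, C5-C8 and C4-O9. Each new bond joins one atom of each molecule. At the transition state the reacting atoms form a ring of six atoms. C7-C6 rises to a double bond. C5-C7 drops to a single bond, C6-C4 drops to a single bond, and C8-O9 drops to a single bond. In the product, C4 holds the ring oxygen, O9, its methyl group and C6, while C5 holds the ring oxygen, C8, its methyl group and C7. C8 keeps its hydrogen and the chain.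

Both paths make these same bonds, so the fork lies in the name. The endo path ends at `COCC[C@H:8]1[O:9][C@@:4]2(C)[CH:6]=[CH:7][C@:5]1(C)O2`, and the exo path ends at `COCC[C@H:8]1[O:9][C@:4]2(C)[CH:6]=[CH:7][C@@:5]1(C)O2`. The two drawings join the same atoms in the same order and differ in the configuration drawn at C4 and C5.

What might one look for at this fork? The forecaster reasoned that the saturated chain on C8 would bring no conjugated group to help the endo arrangement. The forecaster thought that the endo arrangement would press the flexible chain against the ring framework. The forecaster argued that the exo arrangement would keep the chain away from the ring and its methyl groups. The forecaster expected that the exo path would have the lower barrier.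

The level is ωB97M-V/def2-TZVP//B3LYP-D3(BJ)/def2-SVP in the gas phase, the energies are given in electronic energy and a barrier is counted from the separated molecules, unless something else is named. Now the two barriers. The blind forecast that the exo path would have the lower barrier does not hold: the barrier in electronic energy above the separated molecules at ωB97M-V/def2-TZVP//B3LYP-D3(BJ)/def2-SVP in the gas phase on the endo path, 22.8 kcal/mol, and that on the exo path, 23.8 kcal/mol, are about the same. Set side by side, the barrier in electronic energy above the separated molecules at ωB97M-V/def2-TZVP//B3LYP-D3(BJ)/def2-SVP in the gas phase of the exo path and that of the endo path lie 0.9 kcal/mol apart, which counts as about the same. The endo path and the exo path lie too close to name a winner.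

With the barriers on the board, we turn to the structures that carry them. The bond orders are of Wiberg's kind, in the IAO basis, at B3LYP-D3(BJ)/def2-SVP. Where along each path does the transition state stand? The transition state is central in both paths. Next we hold the two structures against each other at the forming bonds. The two paths are about the same in the C5-C8 distance, the C4-O9 distance, the mean share of their change in bond order that the two forming bonds have made and the synchronicity, all at the transition state. What can each path tell us on its own? We begin with endo, where at the endo transition state, C4-O9 is less advanced than C5-C8. Turning to exo, C5-C8 is further along than C4-O9 at the exo transition state.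

Now the two products. The reaction energy in electronic energy between the separate, relaxed molecules of the two sides at ωB97M-V/def2-TZVP//B3LYP-D3(BJ)/def2-SVP in the gas phase on the endo path, -1.6 kcal/mol, and that on the exo path, -2.0 kcal/mol, are about the same. We can also read the two barriers at the level used for the geometries. The barrier in electronic energy above the separated molecules at B3LYP-D3(BJ)/def2-SVP in the gas phase on the endo path, 21.9 kcal/mol, and that on the exo path, 22.6 kcal/mol, are about the same.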